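In the reactant `C[C:6](=O)[C:3]1(C(F)F)[CH:5]=[CH:9][CH:7]=[CH:1]1`, the ring carbon C3 carries an acetyl group, bonded through its carbonyl carbon C6, and a difluoromethyl group, whose own carbon bears two fluorine atoms and one hydrogen. The ring neighbours of C3, namely C5 and C1, each carry one hydrogen, and so do the two other ring atoms, C9 and C7. The step as drawn is `C[C:6](=O)[C@:3]1(C(F)F)[CH:5]=[CH:9][CH:7]=[CH:1]1>>C[C:6](=O)[C@H:5]1[C:3](C(F)F)=[CH:1][CH:7]=[CH:9]1`. The step drawn here, read from left to right, is a [1,5]-sigmatropic shift of an acyl group around a cyclopentadiene ring.

The reactant contains a ring of five carbon atoms with two double bonds and one saturated ring carbon. The ring double bonds are C5-C9 and C7-C1, linked by the single bond C9-C7, and C3 is attached to both C5 and C1 by single bonds. As drawn, C5 and C1 are equivalent positions, and C9 and C7 are equivalent as well. Reactant and product are isomers. One bond breaks, C6-C3, and one new bond forms, C6-C5. In the same step, C3-C1 rises to a double bond and C9-C7 rises to a double bond. C5-C9 drops to a single bond, and C7-C1 drops to a single bond. C6 keeps its methyl group and its carbonyl oxygen throughout, C3 keeps the difluoromethyl group, and C5 keeps its hydrogen. New in the product `C[C:6](=O)[C@@H:5]1[CH:9]=[CH:7][CH:1]=[C:3]1C(F)F` is a saturated ring carbon at C5, which bears the acetyl group and a hydrogen and is drawn as a stereocentre. Also new is a doubly bonded C3, which bears the difluoromethyl group as its one substituent outside the ring.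

In this class one molecule passes through the saddle point; level, geometries and harmonic frequencies: B3LYP-D3(BJ)/def2-SVP; an ideal gas, 298.15 K, 1 atm; barriers count from the reactant at its lowest located minimum. A Gibbs free energy of activation adds to the electronic barrier the changes in zero-point energy, thermal enthalpy and, times minus the temperature, entropy. A correction of -1.5 kcal/mol leads from 24.9 kcal/mol in electronic energy to 23.4 kcal/mol in free energy. The entropy term alone comes to -0.2 kcal/mol: a single molecule keeps its translation and nearly all its rotation on the way to the saddle point. Over 145 counted reactions of the class: a median of -0.6 kcal/mol, -1.4 kcal/mol to +0.1 kcal/mol for four in five; here it lies under that range. For a further reaction of the class: its electronic barrier less 0.6 kcal/mol, margin 0.8 kcal/mol: enough in at least four of five counted reactions. Here: 24.3 kcal/mol with the median correction, 23.4 kcal/mol by the calculation: 0.9 kcal/mol apart, outside the margin.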